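`N#CC/[CH:8]=[CH:9]/[CH2:7][B:2](Cl)Cl>>N#CC[C@H:8]([CH:9]=[CH2:7])[B:2](Cl)Cl`

`FC(F)(F)c1cccc(/[CH:8]=[CH:9]/[CH2:7][B:2](Cl)Cl)c1>>FC(F)(F)c1cccc([C@@H:8]([CH:9]=[CH2:7])[B:2](Cl)Cl)c1`

As drawn, from left to right, either reaction is a 1,3-borotropic shift of an allylboron compound.

One change separates the two: the group on C8 is a cyanomethyl group in the cyanomethyl member and a 3-(trifluoromethyl)phenyl group in the 3-(trifluoromethyl)phenyl member. Cyanomethyl is a methylene carbon carrying a cyano group, bonded to C8 through that methylene. The aryl group is a benzene ring bonded to C8 through a ring carbon, with a trifluoromethyl group meta to that carbon. The rest of each reactant is identical. B2 carries two chlorines and is bonded to the methylene carbon C7. C7 is bonded to C9, and C9 is double-bonded to C8, which also bears one hydrogen. Each reactant is therefore an allylic dichloroborane, with boron on the unsubstituted end of the three-carbon unit and the varied group on the opposite end.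

In both reactions the B2-C8 bond forms and the B2-C7 bond breaks. C7-C9 rises to a double bond and C9-C8 drops to a single bond. The varied group stands directly on C8, an atom that gains a bond. In each product, B2 keeps its two chlorines and is bonded to C8, a stereocentre as drawn, which bears hydrogen, boron, the varied group and C9. C9 and C7 make up a terminal vinyl group.

Either member's barrier starts from the reactant at its lowest located minimum; every barrier below is computed at B3LYP-D3(BJ)/def2-SVP in the gas phase; the geometries come from B3LYP-D3(BJ)/def2-SVP for both kinds of energy, the harmonic frequencies from the same level; two barriers that lie 1.0 kcal/mol or less apart count as too close to call; a free energy here means 298.15 K and an ideal gas at 1 atm for every molecule.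

The cyanomethyl member comes to a barrier of 24.7 kcal/mol in electronic energy, the 3-(trifluoromethyl)phenyl member to one of 26.1 kcal/mol; the gap is 1.4 kcal/mol, and the lower barrier is the cyanomethyl member's.

For the cyanomethyl member the barrier in free energy is 26.9 kcal/mol, for the 3-(trifluoromethyl)phenyl member it is 28.0 kcal/mol: the two lie 1.1 kcal/mol apart, and the cyanomethyl member has the lower barrier.

The change from electronic energy to free energy moves the cyanomethyl member's barrier by +2.2 kcal/mol and the 3-(trifluoromethyl)phenyl member's by +1.9 kcal/mol; with its sign, as the 3-(trifluoromethyl)phenyl member's barrier less the cyanomethyl member's, the gap reads +1.4 kcal/mol and then +1.1 kcal/mol: a move of 0.3 kcal/mol.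

Taking the counted pairs of the class together, 130 pairs of 95 reactions, the same change of the kind of energy moves a barrier by 2.2 kcal/mol in the median and a pair's gap by 0.5 kcal/mol, sizes without sign; eight of ten gaps move by 0.9 kcal/mol or less; of the 88 pairs whose gap is called in electronic energy, the order in free energy is the same in 82, the reverse in none and too close to call in 6; this pair is one of those counted.

With a further pair of the class in view, take the gap in electronic energy as the estimate of the gap in free energy, usually to within 0.9 kcal/mol; against a gap's 0.5 kcal/mol, a barrier's own median move is 2.2 kcal/mol: twice as much or more; how true the harmonic treatment is lies outside these numbers.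

With 0.3 kcal/mol, the move of this pair's gap lies within the allowance of 0.9 kcal/mol; the cyanomethyl member has the lower barrier in electronic energy and in free energy alike: the order holds.

How often such an estimate holds was counted on some computed cases of the class; for further cases it may hold less often.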